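Which atoms of these two molecules join up, and what sits on each of them?

Let us read the drawing slowly: `C/[N:2]=[N+:4](\C)[N-:1]C.N#CC[CH:6]=[CH2:7]>>C[N:2]1[N:4](C)[N:1](C)[C@@H:6](CC#N)[CH2:7]1`.

The step drawn here, read from left to right, is a 1,3-dipolar cycloaddition of an azimine to an alkene.

Begin with the groups. Each of the three nitrogens of the azimine carries one methyl group: N2 stands at one end of the chain, N4 in the middle and N1 at the other end. N4 bears the formal positive charge, N1 bears the formal negative charge, and a double bond joins N2 to N4. The alkene has a methylene end, C7, with two hydrogens on it. Its other carbon, C6, carries one hydrogen and a cyanomethyl group, whose methylene carbon stands between C6 and the cyano group.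

Now the bonds. N2 meets C7, and N2-C7 forms. N1 meets C6, and N1-C6 forms. The N2-N4 double bond drops to a single bond, and C7-C6 drops to a single bond as well. The product is a ring of five atoms, three nitrogens in a row and two carbons, with no formal charges. C6 is a stereocentre in the product, drawn as one configuration.

As its zero a barrier has the separated molecules; nothing was optimised in a solvent model: the gas-phase geometries are kept, and the energy in such a model is computed on them as they are; the barriers told here are electronic energies, all at B3LYP-D3(BJ)/def2-SVP.

This step's barrier is 12.1 kcal/mol in the gas phase and 16.9 kcal/mol in a conductor-like polarizable continuum model of acetonitrile; the shift with the change of medium is +4.8 kcal/mol.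

With 203 steps of this class counted, eight of ten shifts lie from +1.7 kcal/mol to +6.3 kcal/mol, around a median of +4.1 kcal/mol; this step is one of the counted; it lies within that span.

Should a further step of the class come up, add 4.1 kcal/mol to the value in the gas phase, and the result estimates that step's barrier in the conductor-like model of acetonitrile; that estimate has a margin of 2.4 kcal/mol, the span's greatest distance from the median; that margin is on the change of medium alone; the margin of this class is larger than half of its median shift (2.4 kcal/mol against 4.1 kcal/mol): in eight of ten counted steps the barrier shifts the same way, by +1.7 kcal/mol at one end and +6.3 kcal/mol at the other.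

Carried out on this step, the rule gives 12.1 kcal/mol plus 4.1 kcal/mol, that is 16.2 kcal/mol; in the conductor-like model of acetonitrile the calculation finds 16.9 kcal/mol, so that 0.7 kcal/mol lies between the two, inside the margin; without the 4.1 kcal/mol of the rule the gap is 4.8 kcal/mol.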